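We begin at the reactant end of the path, with the anion `C[C:8](=O)[O:4][N-:5][C:3](=[O:6])[CH:1]1CCC1` and every bond as drawn. N5 carries the negative charge and is bonded to two atoms, O4 and C3. O4 is joined to the carbonyl carbon C8 of an acyl group. C3 holds the doubly bonded O6 and is joined to C1. The anion also holds a four-membered carbon ring. C1 is one of its ring atoms. The step as drawn is `C[C:8](=O)[O:4][N-:5][C:3](=[O:6])[CH:1]1CCC1>>C[C:8](=O)[O-:4].C1C[CH:1]([N:5]=[C:3]=[O:6])C1`. The step drawn here, read from left to right, is a Lossen rearrangement of an O-acyl hydroxamate anion to an isocyanate and a carboxylate ion.

On the right side, O4 carries the negative charge in the carboxylate ion, and N5 stands between C1 and C3 in the isocyanate. One bond forms and two break. C1-N5 forms, C1-C3 breaks and N5-O4 breaks. C3-N5 rises to a double bond. The four-membered ring is drawn on both sides.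

The level is B3LYP-D3(BJ)/ma-def2-SVP (with p functions on hydrogen) in a conductor-like polarizable continuum model of water and the energies are given in electronic energy, unless something else is named; a barrier is counted from the minimum at the reactant end of the path; the geometries were optimised in that medium too. The bond orders are of Wiberg's kind, in the IAO basis. Three atoms carry the story along the computed path: C1, N5 and O4. Watching them, we find that at 3% of the stretch of the path in which the bonds change the electronic energy at B3LYP-D3(BJ)/ma-def2-SVP (with p functions on hydrogen) in a conductor-like polarizable continuum model of water is 9.7 kcal/mol above the minimum at the reactant end of the path, with C1-N5 at 2.34 Å (bond order 0.03), C1-C3 at 1.56 Å (0.92), N5-O4 at 1.66 Å (0.78).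

Where does the transition state lie? The transition state lies at 41% of the stretch of the path in which the bonds change.

How high does it stand? The calculation arrives at a barrier in electronic energy above the minimum at the reactant end of the path at B3LYP-D3(BJ)/ma-def2-SVP (with p functions on hydrogen) in a conductor-like polarizable continuum model of water that comes to 25.2 kcal/mol. Beside it stands a barrier in electronic energy above the minimum at the reactant end of the path at ωB97M-V/def2-TZVP//B3LYP-D3(BJ)/ma-def2-SVP (with p functions on hydrogen) in a conductor-like polarizable continuum model of water that comes to 28.9 kcal/mol.

How far have the three bonds changed at that point? The three forming and breaking bonds have made 47% of their change in bond order at the transition state, on average: by that measure (under 40% early, over 60% late) it is central; where it lies on the way, in per cent of the stretch, is another measure.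

Do the bonds change together or one after the other? Along the path C1-N5 lags behind N5-O4, and along the path N5-O4 changes before C1-C3. Along the path the bonds change in one stage.

And at the transition state, how does N5-O4 compare with the other two bonds? At the transition state, N5-O4 is further along than C1-N5, and at the transition state, N5-O4 is further along than C1-C3.

Where on the stretch does each bond make its change? N5-O4 reaches half of its change at 28% of the stretch of the path in which the bonds change; C1-C3 reaches half of its change at 46% of that stretch; C1-N5 reaches half of its change at 60% of that stretch.

The atoms to watch now are C1, with its bonds to C3 and N5, and O4. Then, at 49% of the stretch of the path in which the bonds change the electronic energy at B3LYP-D3(BJ)/ma-def2-SVP (with p functions on hydrogen) in a conductor-like polarizable continuum model of water is 23.6 kcal/mol above the minimum at the reactant end of the path, with C1-N5 at 2.00 Å (bond order 0.37), C1-C3 at 1.80 Å (0.44), N5-O4 at 2.31 Å (0.11).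

At 49% of that stretch the path is not yet at its end: the energy there lies 59.3 kcal/mol above the minimum at the product end of the path. The step has a reaction energy of -35.7 kcal/mol in electronic energy between the minima at the two ends of the path at B3LYP-D3(BJ)/ma-def2-SVP (with p functions on hydrogen) in a conductor-like polarizable continuum model of water.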